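`C[Se@@:7](=[O:3])[C:4](C)(C)[CH2:2]CCC#N`

What sits on the reacting atoms? Se7 carries a methyl group and the doubly bonded O3, and it is bonded to C4, which bears two methyl groups. Se7 is drawn as a stereocentre. Next to C4 stands C2, a methylene carbon that carries H2 and a chain running through two methylene groups to the cyano group. You can read all of this in the reaction as drawn: `C[Se@@:7](=[O:3])[C:4](C)(C)[CH2:2]CCC#N>>C[Se:7][OH:3].C[C:4](C)=[CH:2]CCC#N`. As drawn, from left to right, this step is a selenoxide syn elimination. Which bonds change? H2 passes from C2 to O3: the H2-C2 bond breaks and the H2-O3 bond forms. In the same step the C4-Se7 bond breaks, C2-C4 rises to a double bond, and Se7-O3 drops to a single bond. And the shape at the saddle point? There the reacting atoms H2, O3, Se7, C4 and C2 form a ring of five atoms. What do you get from the one reactant? Two molecules: a selenium compound in which Se7 bears a methyl group and a hydroxyl group made of O3 and the former H2, and an alkene with two methyl groups on C4 and the cyano-tipped chain on C2. Every structure stays as optimised in the gas phase; a solvent model changes the energy alone; the zero of every barrier is the reactant at its lowest located minimum; the barriers told here are electronic energies, all at B3LYP-D3(BJ)/def2-SVP. This step's barrier is 19.3 kcal/mol in a conductor-like polarizable continuum model of acetonitrile and 19.1 kcal/mol in the SMD (solvation model based on density) continuum model of acetonitrile, and the shift is -0.2 kcal/mol. Looking at all 148 counted steps of this class, the median shift of the barrier is -0.4 kcal/mol; eight of ten lie between -0.7 kcal/mol and -0.1 kcal/mol; this step, itself not counted, lies within that span. As for a further step of this class, its barrier in the conductor-like model of acetonitrile less 0.4 kcal/mol stands for the one in the SMD model of acetonitrile, plus or minus 0.3 kcal/mol (so far does the span reach from its median); the margin speaks of the shift alone and leaves open whether either model is right; more than half of the median shift is margin here (0.3 kcal/mol of 0.4 kcal/mol): the direction carries to a further step, the size much less so. This step's barrier by the rule is 19.3 kcal/mol less 0.4 kcal/mol, which is 18.9 kcal/mol, beside 19.1 kcal/mol computed in the SMD model of acetonitrile; the gap, 0.2 kcal/mol, lies inside the margin; with nothing taken off the gap would be the same, 0.2 kcal/mol. On the same geometries the more reliable ωB97M-V/def2-TZVP puts this step's gas-phase barrier 8.2 kcal/mol higher than B3LYP-D3(BJ)/def2-SVP does.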